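`CC[C:9]#[N+:5][N-:2]C.Fc1ccc([C:8]#[CH:7])cc1`

C9-C8 and N2-C7 are the two bonds that have to be made in `CC[C:9]#[N+:5][N-:2]C.Fc1ccc([C:8]#[CH:7])cc1>>CC[c:9]1[n:5][n:2](C)[cH:7][c:8]1-c1ccc(F)cc1`, and no bond is drawn as breaking. On the left, C9-N5 and C8-C7 are drawn as triple bonds; on the right, both lie inside a ring. The ethyl group stays on C9, the methyl group on N2 and the fluorophenyl group on C8, while C7 keeps its hydrogen. The product `CCc1nn(C)cc1-c1ccc(F)cc1` holds a five-membered ring.

As drawn, from left to right, this step is a 1,3-dipolar cycloaddition of a nitrile imine to an alkyne.

What has to be known before anyone quotes a barrier for this step? A barrier is a claim about a saddle point, and the claim is empty until it says what is being counted and from where. Which kind of energy is meant? How far does the number move when that kind changes? And does the choice of standard state matter here?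

The convention for what comes next has to be fixed: the level is ωB97M-V/def2-TZVP//B3LYP-D3(BJ)/def2-SVP in the gas phase and the energies are given in electronic energy, unless something else is named; a barrier is counted from the separated molecules. On that footing the step has a 6.5 kcal/mol barrier at ωB97M-V/def2-TZVP//B3LYP-D3(BJ)/def2-SVP in the gas phase, in electronic energy, above the separated molecules.

Can that bare figure be trusted once vibrations enter the count? Adding zero-point energy, the calculation arrives at a 7.1 kcal/mol barrier at ωB97M-V/def2-TZVP//B3LYP-D3(BJ)/def2-SVP in the gas phase, in electronic energy with zero-point energy, above the separated molecules. The next question concerns enthalpy, which brings a 6.9 kcal/mol barrier at ωB97M-V/def2-TZVP//B3LYP-D3(BJ)/def2-SVP in the gas phase, in enthalpy, above the separated molecules. Set against the bare electronic figure, the barrier, counted from the separated molecules, moves by 0.4 kcal/mol, which counts as about the same, when enthalpy takes the place of electronic energy at B3LYP-D3(BJ)/def2-SVP in the gas phase.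

The free energy of activation is the difference in free energy between the transition state and the separated reactants in their standard state. What does this kind of energy say about the same saddle point? The harmonic treatment yields an 18.2 kcal/mol barrier at ωB97M-V/def2-TZVP//B3LYP-D3(BJ)/def2-SVP in the gas phase, in free energy (harmonic, 1 atm), above the separated molecules. The barrier, counted from the separated molecules, rises by 11.7 kcal/mol when free energy (harmonic, 1 atm) takes the place of electronic energy at B3LYP-D3(BJ)/def2-SVP in the gas phase.

Is the handling of the low modes a mere detail? Treating them after Grimme yields a 19.8 kcal/mol barrier at ωB97M-V/def2-TZVP//B3LYP-D3(BJ)/def2-SVP in the gas phase, in free energy (low modes after Grimme, 1 atm), above the separated molecules.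

What remains to be asked about is the standard state. In the harmonic treatment, the molar standard state brings a 16.3 kcal/mol barrier at ωB97M-V/def2-TZVP//B3LYP-D3(BJ)/def2-SVP in the gas phase, in free energy (harmonic, 1 M), above the separated molecules. With the low modes after Grimme, the same standard state brings an 18.0 kcal/mol barrier at ωB97M-V/def2-TZVP//B3LYP-D3(BJ)/def2-SVP in the gas phase, in free energy (low modes after Grimme, 1 M), above the separated molecules.

Where does the step lead?

The step has a -103.0 kcal/mol reaction energy at B3LYP-D3(BJ)/def2-SVP in the gas phase, in electronic energy, between the minima at the two ends of the path. It also has a -106.6 kcal/mol reaction energy at ωB97M-V/def2-TZVP//B3LYP-D3(BJ)/def2-SVP in the gas phase, in electronic energy, between the minima at the two ends of the path.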